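Start with the groups around the reacting atoms in `CC[N+:4](=[CH2:6])[O-:8].C/[CH:7]=[CH:2]/C>>CC[N:4]1[CH2:6][C@@H:7](C)[C@H:2](C)[O:8]1`. C6 is a bare methylene end, double-bonded to N4. N4 carries the ethyl group and a positive charge, and O8 carries the negative charge. On the other partner, C7 and C2 each carry one methyl group, trans across their double bond. C6-C7 and O8-C2 are the two bonds that form. C6-N4 and C7-C2 each drop to a single bond. The new ring holds five atoms: N4, C6, C7, C2 and O8.

As drawn, from left to right, this step is a 1,3-dipolar cycloaddition of a nitrone to an alkene.

The forecaster reasoned that neither partner was strongly polarized. It reasoned that the unsubstituted C6 kept the dipole open and reactive. The frontier orbitals of the two partners should pair only moderately. The methyl groups on C7 and C2 should add some cost at both forming bonds. The internal double bond should also raise the barrier. The forecaster reasoned that two pi bonds would give way to two new single bonds. One of those should be the weak nitrone carbon-nitrogen pi bond. It expected the loss of the dipole's own stabilisation and the new ring to offset part of the gain. The electronic energy of the product should lie below that of the reactants.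

Now for the climb itself: here the level is ωB97M-V/def2-TZVP//B3LYP-D3(BJ)/def2-SVP in the gas phase, energies are told in electronic energy and a barrier is measured from the separated molecules, save where something else is named. The saddle point sits at a 13.8 kcal/mol barrier above the separated molecules, in electronic energy at ωB97M-V/def2-TZVP//B3LYP-D3(BJ)/def2-SVP in the gas phase. The blind forecast of 14.0 kcal/mol for the barrier in electronic energy above the separated molecules at ωB97M-V/def2-TZVP//B3LYP-D3(BJ)/def2-SVP in the gas phase was 0.2 kcal/mol too high, which counts as a hit.

Zero-point energy comes in next, giving a 15.4 kcal/mol barrier above the separated molecules, in electronic energy with zero-point energy at ωB97M-V/def2-TZVP//B3LYP-D3(BJ)/def2-SVP in the gas phase. The enthalpy of activation is the heat content of the saddle point minus that of the separated reactants, with vibrational and thermal energy counted in. Thermal terms lead on to a 14.6 kcal/mol barrier above the separated molecules, in enthalpy at ωB97M-V/def2-TZVP//B3LYP-D3(BJ)/def2-SVP in the gas phase. Free energy is the next kind, and there the calculation has a 27.6 kcal/mol barrier above the separated molecules, in free energy (harmonic, 1 atm) at ωB97M-V/def2-TZVP//B3LYP-D3(BJ)/def2-SVP in the gas phase. A separate handling of the low modes yields a 27.9 kcal/mol barrier above the separated molecules, in free energy (low modes after Grimme, 1 atm) at ωB97M-V/def2-TZVP//B3LYP-D3(BJ)/def2-SVP in the gas phase. A change of standard state gives a 25.7 kcal/mol barrier above the separated molecules, in free energy (harmonic, 1 M) at ωB97M-V/def2-TZVP//B3LYP-D3(BJ)/def2-SVP in the gas phase. Both treatments at once give a 26.0 kcal/mol barrier above the separated molecules, in free energy (low modes after Grimme, 1 M) at ωB97M-V/def2-TZVP//B3LYP-D3(BJ)/def2-SVP in the gas phase.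

Now the method: the barrier in electronic energy above the separated molecules in the gas phase, always with the saddle point and the minima on both sides as optimised at B3LYP-D3(BJ)/def2-SVP, comes to 8.3 kcal/mol at B3LYP-D3(BJ)/def2-SVP, 8.3 kcal/mol at B3LYP-D3(BJ)/6-31G(d), 11.5 kcal/mol at PBE0-D3(BJ)/def2-TZVP, 13.6 kcal/mol at ωB97X-D/6-311+G(d,p) and 13.8 kcal/mol at ωB97M-V/def2-TZVP. Taken one at a time, set against B3LYP-D3(BJ)/def2-SVP, B3LYP-D3(BJ)/6-31G(d)//B3LYP-D3(BJ)/def2-SVP moves the barrier, counted from the separated molecules, by 0.0 kcal/mol: the two values count as about the same; both barriers are in electronic energy in the gas phase. Next, set against B3LYP-D3(BJ)/def2-SVP, PBE0-D3(BJ)/def2-TZVP//B3LYP-D3(BJ)/def2-SVP raises the barrier, counted from the separated molecules, by 3.2 kcal/mol; both barriers are in electronic energy in the gas phase. Then, set against B3LYP-D3(BJ)/def2-SVP, ωB97X-D/6-311+G(d,p)//B3LYP-D3(BJ)/def2-SVP raises the barrier, counted from the separated molecules, by 5.3 kcal/mol; both barriers are in electronic energy in the gas phase.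

Solvent comes last. Going from the gas phase to a conductor-like polarizable continuum model of acetonitrile at B3LYP-D3(BJ)/def2-SVP, in electronic energy, raises the barrier, counted from the separated molecules, by 2.7 kcal/mol, and going from the gas phase to the SMD (solvation model based on density) continuum model of acetonitrile at B3LYP-D3(BJ)/def2-SVP, in electronic energy, raises the barrier, counted from the separated molecules, by 2.5 kcal/mol. Going from the gas phase to a conductor-like polarizable continuum model of toluene at B3LYP-D3(BJ)/def2-SVP, in electronic energy, raises the barrier, counted from the separated molecules, by 1.5 kcal/mol, and going from the gas phase to the SMD (solvation model based on density) continuum model of toluene at B3LYP-D3(BJ)/def2-SVP, in electronic energy, raises the barrier, counted from the separated molecules, by 1.8 kcal/mol.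

The step ends at the ring `CCN1C[C@@H](C)[C@H](C)O1`. The geometry's own method gives a -24.1 kcal/mol reaction energy between the minima at the two ends of the path, in electronic energy at B3LYP-D3(BJ)/def2-SVP in the gas phase. The path closes with a -29.7 kcal/mol reaction energy between the minima at the two ends of the path, in electronic energy at ωB97M-V/def2-TZVP//B3LYP-D3(BJ)/def2-SVP in the gas phase. The free molecules show a -35.7 kcal/mol reaction energy between the separate, relaxed molecules of the two sides, in electronic energy at ωB97M-V/def2-TZVP//B3LYP-D3(BJ)/def2-SVP in the gas phase. The blind forecast of -40.0 kcal/mol for the reaction energy in electronic energy between the separate, relaxed molecules of the two sides at ωB97M-V/def2-TZVP//B3LYP-D3(BJ)/def2-SVP in the gas phase was 4.3 kcal/mol too low.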